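`[H]/N=C(/C)[NH:2][CH:7]=O.C[C:1]#[CH:5]`

Student: How hard is it for a carbon-carbon triple bond to push into the N2-C7 bond here, and what does the transition state look like?

Tutor: The forecaster thought of a thermally disfavoured four-centre process as soon as it saw these structures. It pictured N2, C7, C1 and C5 in one cyclic arrangement, with all the bonding changes happening together. It reasoned that this ring of reacting atoms would gain no stabilising delocalization. The forecaster concluded from this alone that a high barrier should be waiting for an uncatalysed step.

Let us read the drawing together before we go on with that reasoning. N2 carries a hydrogen and stands between two carbons. One of them is the formyl carbon C7, with its double bond to oxygen. The other carries a methyl group and a double bond to a nitrogen that bears a hydrogen. In the second molecule C1 carries a methyl group, C5 is the terminal carbon with its hydrogen, and a triple bond joins them. Partner A is `[H]/N=C(/C)[NH:2][CH:7]=O`, which bears N2 and C7, and partner B is `[CH:5]#[C:1]C`, which bears C1 and C5. In the product C7 sits on C1 and N2 sits on C5, so two bonds form, C1-C7 and N2-C5, and one breaks, N2-C7. C1-C5 is drawn triple in partner B and double in the product.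

Now back to the reasoning. The forecaster reasoned that C7 would be electrophilic because of the carbonyl oxygen. It thought the methyl group on C1 would let that carbon carry a partial positive charge. It argued that this push-pull character should lower the barrier somewhat, but that the step would stay hard. The forecaster judged that the new C1-C7 bond should still be rather long at the transition state. It expected N2-C7 to be stretched only moderately, since the neighbouring imine would support the charge separation at N2. It reasoned that bond formation and bond breaking would be roughly balanced, so the transition state would sit in the central region of the path.

Let us see what the calculation says, beginning with the energies. The level is M06-2X/def2-TZVP//B3LYP-D3(BJ)/def2-SVP in the gas phase and the energies are given in electronic energy, unless something else is named; a barrier is counted from the complex of the two partners. Take the two ends of the path: the step comes with a -15.7 kcal/mol reaction energy in electronic energy between the minima at the two ends of the path at M06-2X/def2-TZVP//B3LYP-D3(BJ)/def2-SVP in the gas phase. And how high is the pass between those ends? Keeping the structures of the saddle point and of the minima on both sides as B3LYP-D3(BJ)/def2-SVP gave them, the barrier in electronic energy above the complex of the two partners in the gas phase is 57.3 kcal/mol at B3LYP-D3(BJ)/def2-SVP, 60.2 kcal/mol at ωB97M-V/def2-TZVP and 62.2 kcal/mol at M06-2X/def2-TZVP. The blind forecast of 42.0 kcal/mol for the barrier in electronic energy above the complex of the two partners at M06-2X/def2-TZVP//B3LYP-D3(BJ)/def2-SVP in the gas phase was 20.2 kcal/mol too low.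

Now let us walk around the saddle point, bond by bond. Take the new carbon-carbon bond: the path ends with a C1-C7 distance of 1.47 Å at the product end of the path, and the saddle point has a C1-C7 distance of 1.81 Å at the transition state. The forecast of 2.05 Å for C1-C7 was 0.24 Å too long. For the bond that has to break, the path starts with an N2-C7 distance of 1.38 Å at the reactant end of the path, and the saddle point has an N2-C7 distance of 1.56 Å at the transition state. The forecast of 1.65 Å for N2-C7 was 0.09 Å too long, which counts as a hit. For the remaining new bond, the saddle point has an N2-C5 distance of 2.03 Å, and the path ends with an N2-C5 distance of 1.37 Å at the product end of the path.

What does it cost to bring the two partners into that shape? The electronic distortion energy of partner B at B3LYP-D3(BJ)/def2-SVP in the gas phase, 14.6 kcal/mol, is smaller than that of partner A, 31.9 kcal/mol. Between the partners so shaped, the calculation has an electronic interaction energy of 5.7 kcal/mol between the two distorted partners at the transition state at B3LYP-D3(BJ)/def2-SVP in the gas phase.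

How far along is each bond, then? The bond orders are of Wiberg's kind, in the IAO basis and the charges are IAO charges, at B3LYP-D3(BJ)/def2-SVP. In those terms the saddle point has C1-C7 with a bond order of 0.52 at the transition state, N2-C5 with a bond order of 0.35 and N2-C7 with a bond order of 0.80. Beside them stands C1-C5 with a bond order of 2.20. Charge moves between the molecules as well: partner B has given up 0.13 e of charge at the transition state, and partner A has taken up 0.13 e of charge at the transition state. For the two orbital pairings, the gap from the HOMO of partner A to the LUMO of partner B at B3LYP-D3(BJ)/def2-SVP, 8.7 eV, is larger than the gap from the HOMO of partner B to the LUMO of partner A at B3LYP-D3(BJ)/def2-SVP, 6.5 eV. Bond by bond, C1-C7 has covered 47% of the way to its product bond order at the transition state, N2-C5 has covered 29% of the way to its product bond order and N2-C7 has covered 33% of the way to its product bond order. At the transition state, N2-C5 is less advanced than C1-C7, and at the transition state, N2-C7 and N2-C5 are about equally far along. The three forming and breaking bonds have made 36% of their change in bond order on average at the transition state. On the look of the saddle point as a whole, the blind forecast that the transition state would be central does not hold: the transition state is early.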